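The bonds to be made and broken are read from `CN(C)C(=O)[C:10]1=[CH:12][CH2:5][CH2:11][CH:6]=[CH:8]1.[CH2:3]=[CH2:7]>>CN(C)C(=O)[c:10]1[cH:12][cH:5][cH:11][cH:6][cH:8]1.[CH3:3][CH3:7]`: H5-C3 and H11-C7 form, H5-C5 and C11-H11 break. As drawn, from left to right, this step is a transfer of two hydrogens from a dihydroarene to an alkene, drawn as one step. H5 and H11 stand on C5 and C11, two neighbouring carbons of a six-membered ring that carries the dimethylamide group on C10. They end up on C3 and C7, the two carbons of ethene, and C3-C7 drops to a single bond. The ring of the product is a benzene ring with the dimethylamide group still on C10.

Two questions are open from these structures. How high does the saddle point between the two sides stand, and how large is the reaction energy? And how far do those two numbers differ from one level of theory to another?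

The saddle point and the minima on both sides were optimised at B3LYP-D3(BJ)/def2-SVP, in the gas phase; each other level named below is a single point on those geometries. Barriers are counted from the separated molecules; unless something else is named they are given in electronic energy, in the gas phase, at B3LYP-D3(BJ)/def2-SVP. For the saddle point the calculation finds a barrier of 22.7 kcal/mol in electronic energy above the separated molecules at B3LYP-D3(BJ)/def2-SVP in the gas phase. The step as a whole comes with a -43.5 kcal/mol reaction energy in electronic energy between the separate, relaxed molecules of the two sides at B3LYP-D3(BJ)/def2-SVP in the gas phase.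

The next level is B3LYP/def2-SVP, which has the same basis set and carries no dispersion term. This single point yields a barrier of 27.6 kcal/mol in electronic energy above the separated molecules at B3LYP/def2-SVP//B3LYP-D3(BJ)/def2-SVP in the gas phase. Beside it stands a -44.1 kcal/mol reaction energy in electronic energy between the separate, relaxed molecules of the two sides at B3LYP/def2-SVP//B3LYP-D3(BJ)/def2-SVP in the gas phase. At B3LYP-D3(BJ)/def2-SVP, in electronic energy, the D3(BJ) dispersion term lowers the barrier, counted from the separated molecules, by 4.9 kcal/mol.

A change of basis set comes next: B3LYP-D3(BJ)/6-31G(d) keeps the dispersion term of the geometry's own level and takes another basis set. That single point returns a barrier of 24.5 kcal/mol in electronic energy above the separated molecules at B3LYP-D3(BJ)/6-31G(d)//B3LYP-D3(BJ)/def2-SVP in the gas phase. With it goes a -44.5 kcal/mol reaction energy in electronic energy between the separate, relaxed molecules of the two sides at B3LYP-D3(BJ)/6-31G(d)//B3LYP-D3(BJ)/def2-SVP in the gas phase. Going from B3LYP-D3(BJ)/def2-SVP to B3LYP-D3(BJ)/6-31G(d)//B3LYP-D3(BJ)/def2-SVP, in electronic energy in the gas phase, raises the barrier, counted from the separated molecules, by 1.8 kcal/mol.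

Then comes another functional on the original basis set, ωB97X-D/def2-SVP. What barrier and what reaction energy belong to it? The computed barrier entry is a barrier of 27.3 kcal/mol in electronic energy above the separated molecules at ωB97X-D/def2-SVP//B3LYP-D3(BJ)/def2-SVP in the gas phase. Alongside stands a -42.5 kcal/mol reaction energy in electronic energy between the separate, relaxed molecules of the two sides at ωB97X-D/def2-SVP//B3LYP-D3(BJ)/def2-SVP in the gas phase. Going from B3LYP-D3(BJ)/def2-SVP to ωB97X-D/def2-SVP//B3LYP-D3(BJ)/def2-SVP, in electronic energy in the gas phase, raises the barrier, counted from the separated molecules, by 4.6 kcal/mol.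

Two levels remain, and they share one basis set, another than the geometry's own: M06-2X/def2-TZVP and ωB97M-V/def2-TZVP. The first of these two yields a barrier of 32.2 kcal/mol in electronic energy above the separated molecules at M06-2X/def2-TZVP//B3LYP-D3(BJ)/def2-SVP in the gas phase. Its companion for the two sides is a -40.8 kcal/mol reaction energy in electronic energy between the separate, relaxed molecules of the two sides at M06-2X/def2-TZVP//B3LYP-D3(BJ)/def2-SVP in the gas phase. Going from B3LYP-D3(BJ)/def2-SVP to M06-2X/def2-TZVP//B3LYP-D3(BJ)/def2-SVP, in electronic energy in the gas phase, raises the barrier, counted from the separated molecules, by 9.6 kcal/mol. The second of the two returns a barrier of 33.9 kcal/mol in electronic energy above the separated molecules at ωB97M-V/def2-TZVP//B3LYP-D3(BJ)/def2-SVP in the gas phase. For the two sides it has a -39.9 kcal/mol reaction energy in electronic energy between the separate, relaxed molecules of the two sides at ωB97M-V/def2-TZVP//B3LYP-D3(BJ)/def2-SVP in the gas phase. Going from B3LYP-D3(BJ)/def2-SVP to ωB97M-V/def2-TZVP//B3LYP-D3(BJ)/def2-SVP, in electronic energy in the gas phase, raises the barrier, counted from the separated molecules, by 11.3 kcal/mol.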